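`C=C1[CH-:8][C:1](=[CH2:3])[NH2+:5]1`

The bond that has to be broken is C1-N5, in the reaction `C=C1[CH-:8][C:1](=[CH2:3])[NH2+:5]1>>C=C([CH:8]=[C:1]=[CH2:3])[NH2:5]`. The steps of one class all share one pattern of changing bonds between the same elements; in this step a carbon-nitrogen bond breaks and a carbon-carbon single bond becomes a double bond; the members are steps that start from one molecule, taken from a public data set and computed anew. For the class it counts which bonds change and which of them share an atom, nothing else in the molecule; no member has more than 10 non-hydrogen atoms. The reactant is one overall neutral molecule that bears two formal charges. Its ring has four members: N5, C1, C8 and one unlabelled carbon. N5 carries the positive charge and two hydrogens, and it is bonded to C1 and to the unlabelled ring carbon. C8 carries the negative charge and one hydrogen, and it stands between C1 and that same unlabelled carbon. C1 has three neighbours, namely N5, C8 and the methylene end C3, and it is doubly bonded to C3. The unlabelled ring carbon bears a methylene group of its own, so each carbon next to N5 has a double bond to a carbon outside the ring. C1-N5 breaks, and the ring opens. C1-C8 rises to a double bond. The product is an open chain with no formal charge on any atom. C1 now has two double bonds, to C8 and to C3, which makes an allene unit, and N5 is a neutral amino group on the carbon that was in the ring. B3LYP-D3(BJ)/def2-SVP for energies, geometries and harmonic frequencies alike, an ideal gas at 298.15 K and 1 atm; in this class one molecule passes through the saddle point, and barriers count from the minimum at the reactant end of the path. Zero-point energy, thermal enthalpy and entropy all change on the way up; the first two changes, and minus the temperature times the third, make the electronic barrier a free energy of activation. This step has an electronic barrier of 8.8 kcal/mol; in free energy it stands at 7.0 kcal/mol: a correction of -1.8 kcal/mol. -0.4 kcal/mol is the entropy term by itself: translation and nearly all rotation of the single molecule carry through to the saddle point unchanged. 74 of this class's steps give a median correction of -1.0 kcal/mol; their middle four fifths span -1.6 kcal/mol to -0.5 kcal/mol; the step told here lies under that range. With 1.0 kcal/mol taken off, the electronic barrier met the barrier in free energy within 0.6 kcal/mol in at least four of five counted steps; the same serves for a further step of the class. Here: 8.8 kcal/mol less 1.0 kcal/mol leaves 7.8 kcal/mol, against 7.0 kcal/mol computed: 0.8 kcal/mol apart, outside the margin.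

How often such an estimate holds was counted on some computed cases of the class; for further cases it may hold less often.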